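Start from the labels in `O=C1CC[N+:6](=[CH2:4])[N-:3]1.COC(=O)C[C:7]#[C:5]C>>COC(=O)C[C:7]1=[C:5](C)[CH2:4][N:6]2CCC(=O)[N:3]21`: the new bonds are C4-C5 and N3-C7, C4-N6 drops to a single bond, and C5-C7 goes from triple to double.

The step drawn here, read from left to right, is a 1,3-dipolar cycloaddition of an azomethine imine to an alkyne.

Left side, dipole partner: `[CH2:4]=[N+:6]1CCC(=O)[N-:3]1` is a five-membered ring made of two nitrogens, two methylene carbons and a carbonyl carbon. N3 carries the formal negative charge and is bonded to the carbonyl carbon and to N6. N6 carries the formal positive charge, is bonded to a ring methylene carbon, and holds the exocyclic methylene carbon C4 through a double bond.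

Left side, alkyne: `C[C:5]#[C:7]CC(=O)OC` has its triple bond inside the chain. C5 bears a methyl group. C7 bears a methylene carbon attached to a methyl ester group.

Right side: `COC(=O)C[C:7]1=[C:5](C)[CH2:4][N:6]2CCC(=O)[N:3]12` is one neutral molecule with no formal charges, built from two five-membered rings fused at the nitrogen-nitrogen bond. The new ring runs N3, C7, C5, C4, N6. C4 is now a methylene carbon between C5 and N6. C5 and C7 are the two ends of the ring's carbon-carbon double bond, with the methyl group on C5 and the ester-bearing methylene carbon on C7. N3 has the carbonyl carbon, N6 and C7 as neighbours, and N6 has C4, the ring methylene carbon and N3.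

The two levels differ in how the energy is computed, not in the structures: the geometries are those of B3LYP-D3(BJ)/def2-SVP; each reaction energy is taken between the separate, relaxed molecules of the two sides; electronic energies in the gas phase are used throughout.

For this step the calculation gives a reaction energy of -56.9 kcal/mol at M06-2X/def2-TZVP and of -61.3 kcal/mol at ωB97M-V/def2-TZVP; that is a shift of -4.4 kcal/mol.

Among the 448 steps counted for this class, the median shift is -3.5 kcal/mol, with eight of ten between -4.1 kcal/mol and -2.6 kcal/mol; among those counted, this step lies under that span.

For a further step in this class, its reaction energy at M06-2X/def2-TZVP less 3.5 kcal/mol stands for the one at ωB97M-V/def2-TZVP, give or take 0.9 kcal/mol (how far that span reaches from its median); such a margin covers the move from one level to the other and says nothing of the error left at the second.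

Applied to this step, the rule turns -56.9 kcal/mol into -60.4 kcal/mol (less 3.5 kcal/mol); at ωB97M-V/def2-TZVP the calculation gives -61.3 kcal/mol, a gap of 0.9 kcal/mol, inside the margin; the rule aside, 4.4 kcal/mol separates the value at M06-2X/def2-TZVP from the value at ωB97M-V/def2-TZVP; a step beyond the span's end nearer the median can still lie inside the margin, which is the span's longer side.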